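The forecaster could see the structures, the bonds that change, the level and the medium, and it could see no number of the calculation. The drawn step is `Cc1c(NC([C@@H]2NCC[N:9](C2)CCC[CH2:7][Br:5])=O)c(ccc1)C>>c1(C)cccc(C)c1NC([C@H]1C[N+:9]2(CCN1)CCC[CH2:7]2)=O.[Br-:5]`. In kind, the step is a displacement of bromide by an amine of the same chain, which closes a ring. The six-membered ring of the reactant bears an amide side group. One of its ring nitrogens, N9, carries a chain of four carbons whose terminal carbon C7 bears Br5. The product holds a new five-membered ring and a formal positive charge, and bromide is a separate ion.

The forecaster reasoned that N9 would attack C7 from the back side and expel bromide. It reasoned that the separation of charge in the gas phase should raise the barrier. The forecaster expected a late transition state with much ionic character. It judged that the primary carbon C7 and the good leaving group should help. The closure of a five-membered ring was expected to help as well, and the forecaster thought that the bent attack forced by the tether should cost a little. From these factors the forecaster inferred one figure for the barrier. For the geometry it expected C7-Br5 to be stretched well beyond its normal length, and it expected N9-C7 to be fairly short but longer than in the product.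

OrbMol v2 (a neural network potential) yielded the coordinates and energies. In what comes next, barriers start from the minimum on the reactant side, in gas-phase free energy (298 K, 1 atm, Grimme's treatment of low modes). For the closure of the ring, the computation finds a 25.8 kcal/mol barrier. The blind forecast of 24.0 kcal/mol for the barrier was 1.8 kcal/mol too low. The same step carries a 5.6 kcal/mol reaction energy, from one end of the path to the other, with the products still together as an ion pair. The barrier comes from a single starting conformer.

The geometry comes next. GFN2-xTB yielded the bond orders, of Wiberg's kind. The saddle point carries a bond order of 0.51 for C7-Br5 in the transition state and a bond order of 0.37 for N9-C7. On the carbon-bromine bond, the optimised reactant has C7-Br5 of length 1.95 Å at the path's start, and the saddle point has C7-Br5 measuring 2.54 Å at the saddle point. The guess of 2.60 Å for C7-Br5 proved 0.06 Å too long. On the new bond, the computed product has N9-C7 at 1.53 Å at the path's product end, and the saddle point has N9-C7 at 1.98 Å at the saddle. The forecast of 2.05 Å for N9-C7 was 0.07 Å too long. The potential approximates ωB97M-V with def2-TZVPD. The uphill reaction energy belongs to the gas phase. A polar solvent stabilises the ammonium and bromide ions, and there such a ring closure runs downhill.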